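Start with what sits on or next to the reacting atoms in `O=[C:8]=[CH2:4].CCO[CH:7]=[CH2:1]>>CCO[C@@H:7]1[CH2:4][C:8](=O)[CH2:1]1`. The step drawn here, read from left to right, is a [2+2] cycloaddition of a ketene with an alkene to a cyclobutanone.

What is the molecule on the left? It is ketene itself, `O=[C:8]=[CH2:4]`, a chain of three heavy atoms: oxygen, C8, C4. C8 has double bonds to both of its neighbours and bears no hydrogen. C4 is a methylene end, with two hydrogens and no other group.

And its partner? `CCO[CH:7]=[CH2:1]` is ethyl vinyl ether. C7 and C1 are joined by a double bond. C7 bears one hydrogen and the ethoxy group, attached through its oxygen. C1 is a methylene end with two hydrogens. So each molecule has an oxygen directly on one carbon of its reacting double bond, and a methylene end at the other carbon.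

Which bonds change? Four do, all among these four labelled carbons. C4-C7 forms: this new bond joins the methylene end of ketene to the carbon with the ethoxy group. C8-C1 forms: this new bond joins the carbon with the ketene oxygen to the methylene end of the partner. C4-C8 drops to a single bond, and C1-C7 drops to a single bond. What stays as drawn? The carbon-oxygen double bond on C8 and every bond within the ethoxy group.

What is new in `CCO[C@@H:7]1[CH2:4][C:8](=O)[CH2:1]1`? A ring of four carbons, running C7, C4, C8, C1 and back to C7. C8 is now a ketone carbon, C7 bears its hydrogen and the ethoxy group, and C4 and C1 are ring methylene groups lying between them.

Both barriers count from the separated molecules, at B3LYP-D3(BJ)/def2-SVP in the gas phase, with geometries and harmonic frequencies of that level; in this class two molecules meet at the saddle point. Vibrations keep half a quantum each even at absolute zero: the zero-point energy; its change on the way to the saddle point goes into the barrier. 16.9 kcal/mol in electronic energy, 19.4 kcal/mol with zero-point energy: a correction of +2.5 kcal/mol. In the 86 reactions counted for this class the median correction is +1.4 kcal/mol, four in five from +0.9 kcal/mol to +1.9 kcal/mol. Among these reactions a correction of +1.4 kcal/mol brought the electronic barrier to the one with zero-point energy, within a margin of 0.5 kcal/mol, in at least four cases in five. This reaction's own sum, 18.3 kcal/mol, misses the computed 19.4 kcal/mol by 1.1 kcal/mol: outside the margin.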